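Propene, `[CH2:4]=[CH:9]C`, offers a carbon-carbon double bond between the terminal methylene carbon C4 and the inner carbon C9, and C9 bears a methyl group. The acid, `C#C[C:3](=[O:2])[OH:7]`, has a carboxyl carbon C3 that carries an ethynyl group, the carbonyl oxygen O2 and the hydroxyl oxygen O7, whose hydrogen is H7. The product is the isopropyl ester `C#CC(=O)OC(C)C`.

Which bonds must change? C4-H7 forms and C9-O2 forms, while O7-H7 breaks. In the drawn structures C9-C4 drops to a single bond, C3-O2 drops to a single bond, and C3-O7 rises to a double bond. The reacting atoms C4, C9, O2, C3, O7 and H7 make up a ring of six atoms at the transition state.

What would one expect from the structures alone? The forecaster reasoned that a neutral acid adding to an alkene without any charge-stabilising surroundings should meet a high barrier. It reasoned that the ethynyl group on C3 would ease the departure of H7 and should trim that barrier somewhat.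

On timing, the forecaster argued that positive character would build at C9 as H7 moves toward C4, and that the methyl group would stabilise it. It therefore expected O7-H7 to change before C9-O2. The forecaster pictured a transition state with the new carbon-oxygen bond still long, and it judged that the forming bonds would need to be well developed to pay for the lost pi bond. On those grounds it expected a late transition state. The forecaster thought that no intermediate would appear, so the path should run in one stage.

Two conventions come before any number. For the energies, unless something else is named, an energy here is an electronic energy at B3LYP-D3(BJ)/def2-SVP in the gas phase, and a barrier is counted from the complex of the two partners. For the bonds, the bond orders are of Wiberg's kind, in the IAO basis.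

Where do H7 and the two oxygens stand on the way up? The thing to look at is the position of H7 between O7 and C4, and the gap from O2 to C9: 26% into the stretch of the path in which the bonds change, the electronic energy at B3LYP-D3(BJ)/def2-SVP in the gas phase stands at 24.2 kcal/mol above the complex of the two partners; C4-H7 is 1.52 Å long (bond order 0.25), C9-O2 is 2.15 Å long (0.14), O7-H7 is 1.12 Å long (0.58).

How high is the top? The path's own level yields a barrier in electronic energy above the complex of the two partners at B3LYP-D3(BJ)/def2-SVP in the gas phase that comes to 29.0 kcal/mol. A single-point energy on the same geometry gives a barrier in electronic energy above the complex of the two partners at ωB97M-V/def2-TZVP//B3LYP-D3(BJ)/def2-SVP in the gas phase that comes to 33.2 kcal/mol. On the height, the blind forecast of 39.0 kcal/mol for the barrier in electronic energy above the complex of the two partners at B3LYP-D3(BJ)/def2-SVP in the gas phase came out 10.0 kcal/mol too high.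

Where on the path does this top lie? The transition state comes at 36% of the stretch of the path in which the bonds change. As to its character, the blind forecast that the transition state would be late does not hold: judged by how far the bond changes have come, the transition state is central.

What can be said of the sequence of O7-H7 and C9-O2? At the saddle point itself, at the transition state, O7-H7 is further along than C9-O2. Over the whole path, the blind forecast that O7-H7 would change before C9-O2 along the path has the numbers leaning in its favour: they put O7-H7 ahead, though not by enough on every measure for a firm call.

What remains to be done near the product end? Here the carbon-oxygen distance to C9 is the quantity to watch, next to the separation of H7 from its old oxygen: 97% into the stretch of the path in which the bonds change, the electronic energy at B3LYP-D3(BJ)/def2-SVP in the gas phase stands at 3.3 kcal/mol above the complex of the two partners; C4-H7 is 1.09 Å long (bond order 0.91), C9-O2 is 1.61 Å long (0.80), O7-H7 is 1.90 Å long (0.03).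

Does the path pause anywhere between these points? The blind forecast that the path would run in one stage holds: along the path the bonds change in one stage.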